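`[BH3-:8][NH3+:9].COC/[CH:2]=[N:7]/c1ccccc1>>[BH2:8][NH2:9].COC[CH2:2][NH:7]c1ccccc1`

`[BH3-:8][NH3+:9].c1ccc(/[N:7]=[CH:2]/C2CC2)cc1>>[BH2:8][NH2:9].c1ccc([NH:7][CH2:2]C2CC2)cc1`

Each of the two reactions drawn here, read from left to right, is a transfer of two hydrogens from an amine borane to an imine.

One group is changed between the two structures, and it sits on C2, the imine carbon: the methoxymethyl member carries a methoxymethyl group there, the cyclopropyl member a cyclopropyl group. C2 is an atom that gains a bond, so the changed group stands directly on a reacting atom, one atom away from N7. The methoxymethyl group is a methylene carbon bonded to an ether oxygen that bears a methyl group. The cyclopropyl group is a three-membered carbon ring. The rest of the imine is the same in both members: C2 carries one hydrogen and is double-bonded to N7, and N7 carries a phenyl ring. The other reactant in both is ammonia borane, with B8 bonded to N9 and three hydrogens on each; H8 is one of those on B8 and H9 one of those on N9. The B8-H8 and H9-N9 bonds break. H8-C2 and H9-N7 form, so H8 passes from boron to carbon and H9 from nitrogen to nitrogen, and C2-N7 drops to a single bond. Both members give the same boron product, aminoborane, with two hydrogens left on B8 and two on N9. The organic product is a secondary amine in which N7 bears the former H9 and the phenyl ring: an aniline with a methoxyethyl group on nitrogen from the methoxymethyl member, and one with a cyclopropylmethyl group from the cyclopropyl member.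

Gaps of 1.0 kcal/mol or less are left uncalled; either member's barrier starts from the separated molecules; the kind of energy and the medium stay the same throughout: electronic energy, in the gas phase; the energies at both levels rest on the geometries optimised at B3LYP-D3(BJ)/def2-SVP.

The methoxymethyl member comes to a barrier of 8.2 kcal/mol at M06-2X/def2-TZVP, the cyclopropyl member to one of 9.6 kcal/mol; the gap is 1.4 kcal/mol, and the lower barrier is the methoxymethyl member's.

For the methoxymethyl member the barrier at ωB97M-V/def2-TZVP is 10.0 kcal/mol, for the cyclopropyl member it is 11.2 kcal/mol; the gap is 1.2 kcal/mol, and the lower barrier is the methoxymethyl member's.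

The methoxymethyl member's barrier moves by +1.8 kcal/mol from M06-2X/def2-TZVP to ωB97M-V/def2-TZVP, the cyclopropyl member's by +1.6 kcal/mol; taken as the cyclopropyl member's barrier less the methoxymethyl member's, the gap is +1.4 kcal/mol at M06-2X/def2-TZVP and +1.2 kcal/mol at ωB97M-V/def2-TZVP, a move of 0.2 kcal/mol.

Among 148 counted pairs that 122 reactions of the class form, a single barrier moves by a median of 1.8 kcal/mol, the gap of a pair by a median of 0.3 kcal/mol, signs left aside; eight of ten gaps stay within 0.6 kcal/mol; 90 of the pairs have a gap that is called at M06-2X/def2-TZVP: at ωB97M-V/def2-TZVP the order is kept in 80 of these, turned round in none and too close to call in 10; the count takes in this pair too.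

With a further pair of the class in view, what the gap is at M06-2X/def2-TZVP serves as the estimate at ωB97M-V/def2-TZVP, and eight of ten stay within 0.6 kcal/mol of that; a barrier by itself moves by 1.8 kcal/mol in the median, at least twice as far as a gap (0.3 kcal/mol); the 0.6 kcal/mol comes from the spread of the gaps' moves and says nothing of the error of either level.

Here the gap moves by 0.2 kcal/mol, which is within the allowance of 0.6 kcal/mol; the pair's order holds: the methoxymethyl member has the lower barrier at M06-2X/def2-TZVP and at ωB97M-V/def2-TZVP.

How often such an estimate holds was counted on some computed cases of the class; for further cases it may hold less often.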